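`FC(F)[C@H:7]([O:2][CH:6]=[CH2:8])[CH:5]=[CH2:3]`

The reacting atoms O2, C6, C8, C3, C5 and C7 form a ring of six atoms at the transition state, and the shape of that ring is a chair. The starting compound is `FC(F)[C@H:7]([O:2][CH:6]=[CH2:8])[CH:5]=[CH2:3]`. In it the carbon C7 carries four different neighbours: a hydrogen, the difluoromethyl group, the oxygen O2 and the vinyl carbon C5. The oxygen O2 links C7 to a second vinyl unit, made of C6 and the methylene end C8. The vinyl unit on C7 ends in the methylene carbon C3. The two methylene ends, C8 and C3, are not bonded in the reactant, so the chain of six atoms is open at that place.

The product is `FC(F)/[CH:7]=[CH:5]/[CH2:3][CH2:8][CH:6]=[O:2]`. Comparing the two drawings gives the whole list of changes. C8-C3 forms. O2-C7 breaks. C6-O2 rises to a double bond, which turns the vinyl ether end into an aldehyde. C7-C5 rises to a double bond, and this new alkene bears the difluoromethyl group on C7. C8-C6 drops to a single bond, and C5-C3 drops to a single bond as well. The stereocentre at C7 disappears, and the new alkene is drawn with the trans arrangement. The difluoromethyl group itself takes no part in the bond changes.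

Several things are left open by the drawings. Does the path pass through an intermediate, or does it run through in a single sweep? Where on the path does the transition state lie? How far have O2-C7 and C8-C3 each come at that place? How high is the barrier?

Two conventions are needed for the walk along the path. For the bonds, by bond order is meant the Wiberg bond order in the IAO basis. For the energies, barriers are counted from the minimum at the reactant end of the path; unless something else is named they are given in electronic energy, in the gas phase, at B3LYP-D3(BJ)/def2-SVP.

The walk starts at the reactant end, and the two distances to watch are the one between the methylene ends and the one between oxygen and C7. According to the calculation, at 27% of the stretch of the path in which the bonds change the electronic energy at B3LYP-D3(BJ)/def2-SVP in the gas phase is 22.2 kcal/mol above the minimum at the reactant end of the path, with C8-C3 at 2.51 Å (bond order 0.15), O2-C7 at 1.74 Å (0.64).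

The next thing to look for is the top of the profile. On this path the transition state lies at 41% of the stretch of the path in which the bonds change, and judged by how far the bond changes have come, the transition state is central. The top of the path corresponds to a barrier in electronic energy above the minimum at the reactant end of the path at B3LYP-D3(BJ)/def2-SVP in the gas phase that comes to 25.1 kcal/mol. A single-point energy on the same geometries yields a barrier in electronic energy above the minimum at the reactant end of the path at ωB97M-V/def2-TZVP//B3LYP-D3(BJ)/def2-SVP in the gas phase that comes to 30.8 kcal/mol.

Which of the two sigma bonds has come further at the saddle point? The computed bond orders show that at the transition state, O2-C7 is further along than C8-C3. The midpoints of the two changes are located separately: O2-C7 reaches half of its change at 39% of the stretch of the path in which the bonds change, and C8-C3 reaches half of its change at 56% of that stretch.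

As to an intermediate, the path runs in one stage.

What remains is the product end, where the same two distances are read again, now with the aldehyde and the new alkene in place. In the optimised path at 96% of the stretch of the path in which the bonds change the electronic energy at B3LYP-D3(BJ)/def2-SVP in the gas phase is 3.6 kcal/mol below the minimum at the reactant end of the path, with C8-C3 at 1.66 Å (bond order 0.91), O2-C7 at 2.36 Å (0.04).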